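Let us start with what is drawn on the board. The reactant is `C[CH2:5][O:2][CH2:9][NH:4]O`. In it the methylene carbon C9 sits between the ether oxygen O2 and the nitrogen N4. N4 carries a hydrogen and a hydroxyl group. On the other side of O2 we find C5, the methylene carbon of an ethyl group, with a methyl group next to it. The products are `[O:2]=[CH2:9]` and `C[CH2:5][NH:4]O`.

We read the changes straight off these drawings. The ethyl carbon ends up on nitrogen, so C5-N4 forms. C5-O2 breaks, and C9-N4 breaks as well. C9-O2 rises to a double bond, and with that formaldehyde leaves. At the saddle point the reacting atoms O2, C9, N4 and C5 form a ring of four atoms.

The saddle point and the minima on both sides of it are optimised at B3LYP-D3(BJ)/def2-SVP; the other levels come in as single points on those structures.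

What do we want to know? How high is the climb to this saddle point? And how much does that number move when we keep the structures and change the level? Before any energy goes on the board we fix our convention: unless something else is named, an energy here is an electronic energy at B3LYP-D3(BJ)/def2-SVP in the gas phase, and a barrier is counted from the minimum at the reactant end of the path.

We take the shifts before the barriers. We begin with the same method and basis set without the dispersion correction: going from B3LYP-D3(BJ)/def2-SVP to B3LYP/def2-SVP//B3LYP-D3(BJ)/def2-SVP, in electronic energy in the gas phase, raises the barrier, counted from the minimum at the reactant end of the path, by 1.8 kcal/mol. Next we go to another method with the triple-zeta basis set, where going from B3LYP-D3(BJ)/def2-SVP to M06-2X/def2-TZVP//B3LYP-D3(BJ)/def2-SVP, in electronic energy in the gas phase, raises the barrier, counted from the minimum at the reactant end of the path, by 7.7 kcal/mol. The third change keeps that basis set, and here going from B3LYP-D3(BJ)/def2-SVP to ωB97M-V/def2-TZVP//B3LYP-D3(BJ)/def2-SVP, in electronic energy in the gas phase, raises the barrier, counted from the minimum at the reactant end of the path, by 4.4 kcal/mol.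

Now the barriers themselves, in the same order of levels. At the geometry's own level the calculation gives a barrier of 66.6 kcal/mol in electronic energy above the minimum at the reactant end of the path at B3LYP-D3(BJ)/def2-SVP in the gas phase. For the other three levels we write one line each under it. The first single point yields a barrier of 68.4 kcal/mol in electronic energy above the minimum at the reactant end of the path at B3LYP/def2-SVP//B3LYP-D3(BJ)/def2-SVP in the gas phase. The second line on the board shows a barrier of 74.3 kcal/mol in electronic energy above the minimum at the reactant end of the path at M06-2X/def2-TZVP//B3LYP-D3(BJ)/def2-SVP in the gas phase. The third is a barrier of 71.0 kcal/mol in electronic energy above the minimum at the reactant end of the path at ωB97M-V/def2-TZVP//B3LYP-D3(BJ)/def2-SVP in the gas phase.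

What about the energy between the two ends of the path? We go through the levels once again. We find a 4.6 kcal/mol reaction energy in electronic energy between the minima at the two ends of the path at B3LYP-D3(BJ)/def2-SVP in the gas phase. Then comes a 5.3 kcal/mol reaction energy in electronic energy between the minima at the two ends of the path at B3LYP/def2-SVP//B3LYP-D3(BJ)/def2-SVP in the gas phase. After that we have a 9.3 kcal/mol reaction energy in electronic energy between the minima at the two ends of the path at M06-2X/def2-TZVP//B3LYP-D3(BJ)/def2-SVP in the gas phase. The list closes with a 7.7 kcal/mol reaction energy in electronic energy between the minima at the two ends of the path at ωB97M-V/def2-TZVP//B3LYP-D3(BJ)/def2-SVP in the gas phase.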